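`COC(OC)/[C:2](C)=[S+:7]/[O-:6].FC(F)(F)[C:8]#[CH:9]`

Two bonds have to be made here: C2-C9 forms, joining the carbon of the sulfur partner to the hydrogen-bearing end of the triple bond, and O6-C8 forms, joining the oxygen of that partner to the other carbon of the triple bond. In the same step, C2-S7 drops to a single bond, and the triple bond C9-C8 ends up as a double bond.

The partner that brings C2 is `COC(OC)/[C:2](C)=[S+:7]/[O-:6]`. Its C2 is doubly bonded to S7, with a formal positive charge on S7 and a formal negative charge on O6. C2 also carries a methyl group and a dimethoxymethyl group, which is one carbon bearing a hydrogen and two methoxy groups. As drawn, the dimethoxymethyl group stands trans to O6 across the C2-S7 double bond, and the methyl group stands on the side of O6. The bonds of the dimethoxymethyl group stay as they are.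

The other partner is small: `FC(F)(F)[C:8]#[CH:9]`. Its C9 is the end of the chain and carries a hydrogen, and C8 carries the trifluoromethyl group.

Every atom of both partners ends up in one neutral molecule, `COC(OC)[C@:2]1(C)[S:7][O:6][C:8](C(F)(F)F)=[CH:9]1`, with the formal charges gone. Its ring has five atoms and runs C2, S7, O6, C8, C9 and back to C2, with sulfur and oxygen side by side. C2 is now a saturated ring carbon and a stereocentre, and it keeps the methyl and dimethoxymethyl groups. The trifluoromethyl group sits on C8, the ring carbon that carries O6. C9 keeps its hydrogen, and the one double bond of the ring lies between C8 and C9.

43 reactions that we have computed ourselves make up a card of this reaction's class: each, as drawn, a 1,3-dipolar cycloaddition of a sulfine (a thiocarbonyl oxide) to an alkyne, each with a path that joins its two ends; all of them are computed here along the path that bonds the substituted carbon of the alkyne to the oxygen end of the dipole, and vary in the group trans to the oxygen on the thiocarbonyl S-oxide's methyl-bearing carbon and in the group on the triple bond. The level is ωB97M-V/def2-TZVP//B3LYP-D3(BJ)/def2-SVP in the gas phase, the energies are electronic, and a barrier counts from the separated molecules. On the card the middle eight tenths of the barriers run from 18.5 kcal/mol to 23.8 kcal/mol, around a median of 21.2 kcal/mol. Tried on its own members, each left out in turn, the median of the others misses the calculated barrier by 1.7 kcal/mol on the mean; 60% of these estimates lie within two kcal/mol. For this reaction the estimate, the median of the other members, is 21.3 kcal/mol. Computed for this reaction itself, the barrier is 20.5 kcal/mol. Among the card's barriers this one lies inside the span that holds eight of ten. The estimate came out 0.8 kcal/mol too high, a miss smaller than the card's mean error of 1.7 kcal/mol. At the saddle point, for C2-C9 the card's middle eight tenths run from 2.06 Å to 2.26 Å, the card's estimate is 2.11 Å, the calculated length 2.18 Å; for O6-C8 the card's middle eight tenths run from 2.08 Å to 2.44 Å, the card's estimate is 2.28 Å, the calculated length 2.16 Å. Judged by how far the bond changes have come, the transition state is early.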